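Which groups sit on or next to the reacting atoms of `FC(F)(F)C[C:6]#[CH:3].C[BH:9]C>>C[B:9](C)/[CH:3]=[CH:6]/CC(F)(F)F`? Two methyl groups sit on B9, a methylene group sits on C6, and that methylene carries the trifluoromethyl group, one carbon away from C6.

As drawn, from left to right, this step is a hydroboration of an alkyne by a free monomeric borane, boron and hydrogen adding to one side over four centres.

What are the molecules on each side? The left side has two. One is a terminal alkyne: C3 is the open end of its triple bond and carries a hydrogen of its own, and C6 is the inner carbon. The other is dimethylborane, whose boron atom B9 holds the hydrogen H9. The right side has one molecule, an alkenyl borane that contains all the atoms of the two molecules on the left.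

Which bonds are new on the product side, and which are gone? Two bonds form. C3-B9 joins boron to the terminal carbon, and C6-H9 joins the hydrogen to the inner carbon. One bond breaks: B9-H9 is gone from the product side. C3-C6 is drawn triple on the left and double on the right.

How does the new double bond stand as drawn? B9 and H9 lie on the same side of it, and B9 and the methylene group lie on opposite sides.

The level is B3LYP-D3(BJ)/def2-SVP in the gas phase, for geometries and harmonic frequencies too; the class is one in which two molecules become one; both reaction energies are taken between the separate, relaxed molecules of the two sides, the reactant side's energy being taken off the product side's; free energies are for ideal gases at 298.15 K, each species at 1 atm.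

This step's reaction energy is -55.9 kcal/mol in electronic energy and -40.6 kcal/mol in free energy: a correction of +15.3 kcal/mol.

+11.5 kcal/mol is the entropy term by itself: two freely moving molecules have become one, which trades translation and rotation for vibration; the rest of the correction, +3.8 kcal/mol, is zero-point energy and thermal enthalpy.

Over 22,021 computed steps of every class in which two molecules become one (up to 28 non-hydrogen atoms), around a median of +18.1 kcal/mol, four in five of the corrections lie from +16.1 kcal/mol to +19.7 kcal/mol; for a step whose class is not counted, that gives: electronic reaction energy plus 18.1 kcal/mol, margin 2.0 kcal/mol. That margin comes from the classes counted, most of them cycloadditions, and does not hold for every class: many steps that join two molecules add only about 15 kcal/mol.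

The 104 steps counted for this class have their median correction at +15.4 kcal/mol, and four in five of the corrections lie between +13.8 kcal/mol and +16.6 kcal/mol; this step lies inside that range.

The reaction energy in free energy of a further step of this class is estimated by its electronic reaction energy plus 15.4 kcal/mol, the margin being 1.6 kcal/mol, as far as that range reaches from the median; a margin here is on the correction alone, not on the reaction energy's own accuracy.

For this step the count of molecules alone leads to -37.8 kcal/mol, the calculation to -40.6 kcal/mol: a gap of 2.8 kcal/mol, outside the count's margin of 2.0 kcal/mol.

With the class known, -55.9 kcal/mol plus 15.4 kcal/mol comes to -40.5 kcal/mol, which leaves 0.1 kcal/mol to the computed -40.6 kcal/mol, inside the class's margin of 1.6 kcal/mol; here the class's rule comes nearer.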